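`C/[C:2]([C:4](=[O:9])[O:6]N)=[C:5](\C)N`

The bonds to look for are C5-O6 and C4-O6, and you read them off this reaction: `C/[C:2]([C:4](=[O:9])[O:6]N)=[C:5](\C)N>>C[C:2](=[C:4]=[O:9])[C@@:5](C)(N)[O:6]N`. What changes in this step is this: a carbon-oxygen bond forms, a carbon-oxygen bond breaks, a carbon-carbon single bond becomes a double bond and a carbon-carbon double bond becomes a single bond; the class of this step holds steps that start from one molecule, taken from two public data sets and computed anew, that share one pattern of such changes with it. For the class it counts which bonds change and which of them share an atom, nothing else in the molecule; no member has more than 10 non-hydrogen atoms. What is the reactant? It is an open-chain alkene, with C2 and C5 joined by the drawn double bond. C2 carries a methyl group and C4, a carbonyl carbon with O9 as its carbonyl oxygen. C4 also holds O6, and O6 holds an amino group: this end of the molecule is an ester of hydroxylamine. C5 carries a methyl group and an amino group. What has to happen? C4-O6 breaks and C5-O6 forms, and the amino group on O6 travels with that oxygen. C2-C5 drops to a single bond, and C4-C2 rises to a double bond. At the saddle point C2, C4, O6 and C5 form a ring of four atoms, and O9 lies outside it. What do you get? A ketene, in which C4 stands between double bonds to C2 and O9. C5 is now a stereocentre with four single bonds: to C2, its methyl group, its amino group and O6. On geometries from B3LYP-D3(BJ)/def2-SVP throughout: electronic energies in the gas phase, with barriers from the minimum at the reactant end of the path. From B3LYP-D3(BJ)/def2-SVP to ωB97M-V/def2-TZVP this step's barrier goes from 46.2 kcal/mol to 45.2 kcal/mol: by -1.0 kcal/mol. Eight of ten of the 302 steps of its class computed alike show a move between -1.5 kcal/mol and +4.4 kcal/mol, with a median of +0.7 kcal/mol: this step lies inside that span. The class moves by +0.7 kcal/mol in the median, by less than its allowance; on a single step the median may help or not; what carries over to a next step computed alike is the barrier at B3LYP-D3(BJ)/def2-SVP plus the class's median, with an allowance of 3.7 kcal/mol, as an estimate of the barrier at ωB97M-V/def2-TZVP: it held in eight of ten or more of these steps. If nothing is added, this step's barrier at B3LYP-D3(BJ)/def2-SVP is 1.0 kcal/mol off the one at ωB97M-V/def2-TZVP; with the median added the sum reads 46.9 kcal/mol and misses by 1.7 kcal/mol: within the allowance; here the barrier at B3LYP-D3(BJ)/def2-SVP taken as it is lies nearer than the sum. The 302 steps counted include this step.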